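Before anything is computed, what do the drawn structures actually show? The nitrone `[CH2:3]=[N+:8]([O-:1])c1ccccc1` has a phenyl group on N8, and its two ends are O1 and C3. The alkene `C/[CH:4]=[CH:7]/C` of the methyl member has one methyl group on C4 and one on C7. The alkene `C/[CH:7]=[CH:4]/C=O` of the formyl member has the same methyl group on C7 and a formyl group on C4. The reaction as drawn for the methyl member is `c1ccc([N+:8](=[CH2:3])[O-:1])cc1.C/[CH:4]=[CH:7]/C>>C[C@H:4]1[CH2:3][N:8](c2ccccc2)[O:1][C@@H:7]1C`. Two bonds form, C3-C4 and O1-C7, while C4-C7 and C3-N8 drop to single bonds, and a ring of five atoms closes. The one change therefore sits directly on C4, an atom that takes on a new bond.

What should such a change do? The forecaster reasoned that the formyl group would lower the unoccupied orbital of the alkene and concentrate its coefficient on C7. It argued that this would suit a nitrone with a raised highest occupied orbital. The forecaster assumed that the two alkyl groups of the methyl member would raise the alkene orbitals and offer no polarization. The forecaster expected the formyl member to have the clearly lower barrier. It judged the margin typical of going from an alkyl alkene to a conjugated aldehyde.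

Energies are given in electronic energy at ωB97M-V/def2-TZVP//B3LYP-D3(BJ)/def2-SVP in the gas phase and a barrier is counted from the separated molecules, unless something else is named. Concerning the direction, the blind forecast that the formyl member would have the lower barrier holds: the barrier in electronic energy above the separated molecules at ωB97M-V/def2-TZVP//B3LYP-D3(BJ)/def2-SVP in the gas phase for the formyl member, 4.8 kcal/mol, is lower than that for the methyl member, 9.7 kcal/mol. The blind forecast of 5.0 kcal/mol for the gap by which the formyl member would lie below the other, both barriers taken in electronic energy above the separated molecules at ωB97M-V/def2-TZVP//B3LYP-D3(BJ)/def2-SVP in the gas phase, came out 0.1 kcal/mol too large, which counts as a hit.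

What separates the two members in the calculation? The barrier in electronic energy above the separated molecules at ωB97M-V/def2-TZVP//B3LYP-D3(BJ)/def2-SVP in the gas phase of the formyl member lies 4.9 kcal/mol below that of the methyl member.

What has to be known next is what each transition state looks like. The varied group stands on C4. The bond to ask about is C3-C4. In the optimised structures, C3-C4 at the transition state of the formyl member, 2.29 Å, is longer than that bond at the transition state of the methyl member, 2.18 Å. And what about O1-C7? O1-C7 at the transition state of the methyl member, 2.23 Å, is longer than that bond at the transition state of the formyl member, 1.97 Å.

How far has each member travelled along its path? The bond orders are of Wiberg's kind, in the IAO basis, at B3LYP-D3(BJ)/def2-SVP. The transition state is early in both members. For the forming bonds, the two members are about the same in the mean share of their change in bond order that the two forming bonds have made and the synchronicity, all at the transition state.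

Where does the step end? The reaction energy in electronic energy between the separate, relaxed molecules of the two sides at ωB97M-V/def2-TZVP//B3LYP-D3(BJ)/def2-SVP in the gas phase for the methyl member, -40.0 kcal/mol, is lower than that for the formyl member, -35.9 kcal/mol.

Does the ordering of the barriers hang on the level used for the geometries? The barrier in electronic energy above the separated molecules at B3LYP-D3(BJ)/def2-SVP in the gas phase for the formyl member, -1.0 kcal/mol, is lower than that for the methyl member, 3.8 kcal/mol.

How does the barrier go with the C3-C4 distance at the transition state?

In this pair the lower barrier in electronic energy above the separated molecules at ωB97M-V/def2-TZVP//B3LYP-D3(BJ)/def2-SVP in the gas phase goes with the longer C3-C4 distance at the transition state.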